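The bonds to be made and broken, named by their atom labels, stand in the drawn reaction: `CC(C)[C@H:6]1[CH:1]=[CH:3][CH2:11][CH:8]=[CH:7]1>>CC(C)[c:6]1[cH:1][cH:3][cH:11][cH:8][cH:7]1.[H][H]`. The step drawn here, read from left to right, is a loss of dihydrogen from a cyclohexa-1,4-diene to an arene. One new bond appears on the product side, H6-H11, and two are gone, H6-C6 and C11-H11. The reactant is a six-membered carbon ring with two double bonds, C1-C3 and C8-C7, and an isopropyl group. C6 carries that isopropyl group, H6 and the ring neighbours C1 and C7. C11 carries H11, one further hydrogen and the ring neighbours C3 and C8; C6 and C11 stand opposite each other in the ring. On the product side stand isopropylbenzene, with the same six carbons as an arene ring, and dihydrogen, made of H6 and H11. C6-C1, C6-C7, C3-C11 and C11-C8, drawn single in the reactant, gain double-bond character in the arene; C1-C3 and C8-C7 give up their drawn double bonds there. Electronic energies in the gas phase are used throughout; each reaction energy is taken between the separate, relaxed molecules of the two sides; one set of geometries, optimised at B3LYP-D3(BJ)/def2-SVP, serves both levels. For this step the calculation gives a reaction energy of -3.1 kcal/mol at B3LYP-D3(BJ)/def2-SVP and of -5.3 kcal/mol at B3LYP-D3(BJ)/def2-TZVP, a shift of -2.2 kcal/mol. Over 117 counted steps of this class, the median shift is -1.9 kcal/mol and eight of ten fall between -2.1 kcal/mol and -1.6 kcal/mol; this step, one of those counted, lies under that span. As to a further step of the class, the estimate of the reaction energy at B3LYP-D3(BJ)/def2-TZVP is the value at B3LYP-D3(BJ)/def2-SVP less 1.9 kcal/mol; the margin is 0.3 kcal/mol, that span's farthest reach from its median; the margin tells how well the one level can stand in for the other in this class, not how accurate either is. For this step the rule yields -3.1 kcal/mol less 1.9 kcal/mol, that is -5.0 kcal/mol; the value computed at B3LYP-D3(BJ)/def2-TZVP is -5.3 kcal/mol, a gap of 0.3 kcal/mol, inside the margin; a step beyond the span's end nearer the median can still lie inside the margin, which is the span's longer side.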